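The ring of atoms in which the bonds change has four members at the saddle point of `CC(C)(N)[N:6]=[C:7]=O.C[CH3:9]>>CC(C)(N)[NH:6][C:7](=O)[CH2:9]C`. In this step, as in every member of its class, a carbon-carbon bond forms, a hydrogen-nitrogen bond forms, a carbon-hydrogen bond breaks and a carbon-nitrogen double bond becomes a single bond; the members are steps that start from two molecules, all from a public data set and recomputed here. Of a structure only the changing bonds, and which of them have an atom in common, decide on membership; 10 non-hydrogen atoms is the largest member's size. One molecule, `CC(C)(N)[N:6]=[C:7]=O`, is an isocyanate: N6 is doubly bonded to C7, and C7 is doubly bonded to an oxygen atom. N6 has one further neighbour, a saturated carbon that bears two methyl groups and an amino group. C7 carries no hydrogen: its only neighbours are N6 and that oxygen atom. The other molecule, `C[CH3:9]`, is ethane; C9 is one of its two carbons and bears a methyl group and three hydrogen atoms, among them H9. At the saddle point the ring runs through C7, N6, H9 and C9 in that order. C9-H9 breaks and the new bond N6-H9 places H9 on N6, the new bond C9-C7 joins the two molecules, and N6-C7 drops to a single bond. In the product, `C[CH2:9][C:7](=O)[NH:6]C(C)(C)N`, an amide, C7 bears an ethyl group and N6 bears the former H9. One level throughout, B3LYP-D3(BJ)/def2-SVP, gas phase, geometries and harmonic frequencies included; in this class two molecules meet at the saddle point; each barrier is taken from the separated molecules. The zero-point energy is the vibrational energy left at absolute zero; the saddle point's share less the starting point's is added to the electronic barrier. With zero-point energy the barrier of this step reads 63.6 kcal/mol, in electronic energy 65.9 kcal/mol: they differ by the correction, -2.3 kcal/mol. -1.8 kcal/mol is the median correction over 75 of the class's steps, and -2.5 kcal/mol to -0.5 kcal/mol holds four in five of them; the step told here lies inside that range. Taking 1.8 kcal/mol off the electronic barrier of each of these steps gave the one with zero-point energy to within 1.3 kcal/mol in at least four cases in five: the margin to keep. Here: 65.9 kcal/mol less 1.8 kcal/mol leaves 64.1 kcal/mol, against 63.6 kcal/mol computed: 0.5 kcal/mol apart, inside the margin.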